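The structures come first: `CO[C@H:3]1[C:8](=O)[CH:9]=[C:7]1c1cc(F)cc(F)c1>>CO/[CH:3]=[C:7](\c1cc(F)cc(F)c1)[CH:9]=[C:8]=O`. The forecaster thought that the ring on the left would simply unzip.

What exactly is drawn? The left-hand molecule holds a four-membered ring. Its ring atoms are C3, C8, C9 and C7. C3 carries a methoxy group and one hydrogen, C8 is the carbonyl carbon, and C7 carries a difluorophenyl group and shares the drawn ring double bond with C9. On the right the ring is gone. C8-C3 breaks, and no bond forms in its place. C7-C3 rises to a double bond, C9-C7 drops to a single bond, and C8-C9 rises to a double bond. The step drawn here, read from left to right, is an electrocyclic ring opening of a cyclobutenone to a vinylketene.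

How high should the climb be? The forecaster reasoned that the lone pair of the methoxy group on C3 would push into the stretching C8-C3 bond. That push should bring the barrier under that of the parent cyclobutenone. It reasoned that the aryl group on C7 would add conjugation to the transition state and the product alike, and it thought that the fluorines would do little to the barrier. It reasoned as well that the carbonyl group should help, since the electrons of the breaking bond would flow into its pi system.

What should the transition state look like? The forecaster pictured C8-C3 as stretched well past a single bond and still short of separation. The forecaster judged that the step would be close to thermoneutral, and it concluded that the transition state should be central, midway between reactant and product.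

How long is the breaking bond at the saddle point? The optimised structures have C8-C3 measuring 1.57 Å at the reactant end of the path and then C8-C3 measuring 2.08 Å at the transition state. The forecast of 2.05 Å for C8-C3 is 0.03 Å shorter than the calculated value and counts as a hit.

Next comes the look of the saddle point. The charges are IAO charges and the bond orders are of Wiberg's kind, in the IAO basis, at B3LYP-D3(BJ)/def2-SVP. The breaking bond carries a C8-C3 bond order of 0.41 at the transition state. C8-C3 has covered 56% of the way to its product bond order. The neighbouring ring bonds show a C8-C9 bond order of 1.35, a C7-C3 bond order of 1.25 and a C9-C7 bond order of 1.35. Along the path the bonds change in one stage. The blind forecast that the transition state would be central holds: the transition state is central.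

And the charges at the two ends of the breaking bond? The calculation has 0.35 e on C8 at the reactant end of the path and then 0.36 e on C8 at the transition state. The other end has 0.04 e on C3 at the reactant end of the path and then -0.01 e on C3 at the transition state.

Now the energies. Unless something else is named, an energy here is an electronic energy at ωB97M-V/def2-TZVP on geometries from B3LYP-D3(BJ)/def2-SVP in the gas phase, and a barrier is counted from the reactant at its lowest located minimum. Between the two ends of the step lies a reaction energy of 0.2 kcal/mol in electronic energy between the separate, relaxed molecules of the two sides at ωB97M-V/def2-TZVP//B3LYP-D3(BJ)/def2-SVP in the gas phase.

Does a surrounding medium move the climb? In the calculation, going from the gas phase to the SMD (solvation model based on density) continuum model of acetonitrile at B3LYP-D3(BJ)/def2-SVP, in electronic energy, raises the barrier, counted from the reactant at its lowest located minimum, by 1.2 kcal/mol. For the other solvent, going from the gas phase to the SMD (solvation model based on density) continuum model of toluene at B3LYP-D3(BJ)/def2-SVP, in electronic energy, moves the barrier, counted from the reactant at its lowest located minimum, by 0.9 kcal/mol, which counts as about the same.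

How high, then, is the climb itself? Keeping the structures of the saddle point and of the minima on both sides as B3LYP-D3(BJ)/def2-SVP gave them, the barrier in electronic energy above the reactant at its lowest located minimum in the gas phase is 21.6 kcal/mol at B3LYP-D3(BJ)/def2-SVP, 24.7 kcal/mol at M06-2X/6-311+G(d,p), 24.4 kcal/mol at M06-2X/def2-TZVP, 25.8 kcal/mol at ωB97X-D/6-311+G(d,p) and 25.3 kcal/mol at ωB97M-V/def2-TZVP. The blind forecast of 24.0 kcal/mol for the barrier in electronic energy above the reactant at its lowest located minimum at ωB97M-V/def2-TZVP//B3LYP-D3(BJ)/def2-SVP in the gas phase lies 1.3 kcal/mol under the calculated value and counts as a hit.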